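`F/[CH:8]=[CH:5]/[CH:6]=[CH2:1].COc1ccccc1[CH:2]=[O:3]`

The question is how high the barrier of this step is, and how that number moves when the level of theory changes on the same structures.

Fluorine sits on C8, one end of the diene `[CH2:1]=[CH:6]/[CH:5]=[CH:8]/F`, while C1 at the other end is a bare methylene carbon with two hydrogens. C5 and C6 are the two inner carbons of that chain, each with one hydrogen. In the aldehyde `COc1ccccc1[CH:2]=[O:3]`, the carbonyl carbon C2 is bonded to a benzene ring, and a methoxy group stands on the ring carbon next door. O3 is the carbonyl oxygen. The step as drawn is `F/[CH:8]=[CH:5]/[CH:6]=[CH2:1].COc1ccccc1[CH:2]=[O:3]>>COc1ccccc1[C@@H:2]1[CH2:1][CH:6]=[CH:5][C@H:8](F)[O:3]1`.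

Two bonds form, C1-C2 and C8-O3, and these close a six-membered ring containing O3. C2-O3 drops to a single bond. C1-C6 and C5-C8 each drop to a single bond, and C6-C5 rises to a double bond. In the drawn product, C8 carries the fluorine and C2 carries the benzene ring, with O3 linking the two. The step drawn here, read from left to right, is a hetero-Diels-Alder reaction of a diene with a heterodienophile. The transition state at issue is endo, and its reacting atoms form a ring of six atoms.

Three questions are open. How high does the saddle point lie above the separated molecules? What do other levels give for the same saddle point? Where does the path end?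

Unless something else is named, an energy here is an electronic energy at ωB97M-V/def2-TZVP on geometries from B3LYP-D3(BJ)/def2-SVP in the gas phase and a barrier is counted from the separated molecules. For this saddle point the calculation gives a barrier of 20.8 kcal/mol in electronic energy above the separated molecules at ωB97M-V/def2-TZVP//B3LYP-D3(BJ)/def2-SVP in the gas phase.

Now the level of theory. Keeping the structures of the saddle point and of the minima on both sides as B3LYP-D3(BJ)/def2-SVP gave them, the barrier in electronic energy above the separated molecules in the gas phase is 16.2 kcal/mol at B3LYP-D3(BJ)/def2-SVP, 13.7 kcal/mol at PBE0-D3(BJ)/def2-SVP, 16.7 kcal/mol at PBE0-D3(BJ)/def2-TZVP, 19.3 kcal/mol at ωB97X-D/def2-SVP and 20.8 kcal/mol at ωB97M-V/def2-TZVP. Each entry can be set against the level that supplied the geometries. For the entry with the same basis set and another functional, going from B3LYP-D3(BJ)/def2-SVP to PBE0-D3(BJ)/def2-SVP//B3LYP-D3(BJ)/def2-SVP, in electronic energy in the gas phase, lowers the barrier, counted from the separated molecules, by 2.5 kcal/mol. With the basis set changed as well, going from B3LYP-D3(BJ)/def2-SVP to PBE0-D3(BJ)/def2-TZVP//B3LYP-D3(BJ)/def2-SVP, in electronic energy in the gas phase, moves the barrier, counted from the separated molecules, by 0.5 kcal/mol: the two values count as about the same. For a third functional on the original basis set, going from B3LYP-D3(BJ)/def2-SVP to ωB97X-D/def2-SVP//B3LYP-D3(BJ)/def2-SVP, in electronic energy in the gas phase, raises the barrier, counted from the separated molecules, by 3.1 kcal/mol.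

That leaves the end of the path, the ring `COc1ccccc1[C@@H]1CC=C[C@H](F)O1`. The step has a reaction energy of -26.8 kcal/mol in electronic energy between the minima at the two ends of the path at ωB97M-V/def2-TZVP//B3LYP-D3(BJ)/def2-SVP in the gas phase. It also has a reaction energy of -23.5 kcal/mol in electronic energy between the minima at the two ends of the path at B3LYP-D3(BJ)/def2-SVP in the gas phase.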